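`C/[N:5]=[N+:3](\C)[N-:6]C(=O)C(F)(F)F.Cl[C:8]#[CH:2]>>C[N:5]1[N:3](C)[N:6](C(=O)C(F)(F)F)[C:8](Cl)=[CH:2]1`

`C/[N:5]=[N+:3](\C)[N-:6]C1CC1.Cl[C:8]#[CH:2]>>C[N:5]1[N:3](C)[N:6](C2CC2)[C:8](Cl)=[CH:2]1`

Read from left to right, both reactions drawn here are of one class: each is a 1,3-dipolar cycloaddition of an azimine to an alkyne.

The single change between the two structures lies on N6: the trifluoroacetyl member has a trifluoroacetyl group there, bonded to N6 through its carbonyl carbon, and the cyclopropyl member has a cyclopropyl ring, bonded through one of its three ring carbons. Everything else is shared. In each member the azimine is an open chain of three nitrogens, N5, N3 and N6. N5 carries a methyl group and is drawn with a double bond to N3; N3 carries the second methyl group and the formal positive charge; N6 carries the formal negative charge. The partner in both members is the same alkyne, with a chlorine on C8 and a hydrogen on C2. Two bonds form in each reaction: N5-C2 and N6-C8. The N5-N3 bond drops to a single bond, C2-C8 drops to a double bond, and no bond breaks as drawn. N6 is itself a reacting atom: it gains the bond to C8. Each product is a five-membered ring of N5, N3, N6, C8 and C2, with a double bond between C8 and C2 and the varied group on N6.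

The barriers are given in electronic energy, in the gas phase; a gap is called only where it is larger than 1.0 kcal/mol; both members' barriers are counted from the separated molecules; each structure is the one optimised at B3LYP-D3(BJ)/def2-SVP, whatever the level of its energy.

The barriers at B3LYP-D3(BJ)/def2-SVP are 8.3 kcal/mol for the trifluoroacetyl member and 10.7 kcal/mol for the cyclopropyl member, a gap of 2.4 kcal/mol with the trifluoroacetyl member as the lower.

At ωB97M-V/def2-TZVP the calculation gives 13.9 kcal/mol for the trifluoroacetyl member and 15.1 kcal/mol for the cyclopropyl member: the trifluoroacetyl member has the lower barrier, by 1.2 kcal/mol.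

Set against B3LYP-D3(BJ)/def2-SVP, ωB97M-V/def2-TZVP moves the trifluoroacetyl member's barrier by +5.6 kcal/mol and the cyclopropyl member's by +4.4 kcal/mol; with its sign, as the cyclopropyl member's barrier less the trifluoroacetyl member's, the gap reads +2.4 kcal/mol and then +1.2 kcal/mol: a move of 1.2 kcal/mol.

With 354 pairs of 297 reactions of this class counted, barriers move by 6.0 kcal/mol in the median, gaps by 0.5 kcal/mol, each taken without its sign; in eight of ten pairs the gap moves by 1.6 kcal/mol at most; of the 213 pairs with a called gap at B3LYP-D3(BJ)/def2-SVP the order is the same at ωB97M-V/def2-TZVP for 187, the other way round for 1 and too close to call for 25; the class's count takes in this pair too.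

Should a further pair of this class come up, the estimate of the gap at ωB97M-V/def2-TZVP is the gap at B3LYP-D3(BJ)/def2-SVP, to within 1.6 kcal/mol in eight cases of ten; a single barrier is another matter: its median move, 6.0 kcal/mol, is at least twice the gap's, 0.5 kcal/mol; these numbers leave aside how near either level comes to the truth.

Worked on this pair: a move of 1.2 kcal/mol, within the allowance of 1.6 kcal/mol; the pair's order holds: the trifluoroacetyl member has the lower barrier at B3LYP-D3(BJ)/def2-SVP and at ωB97M-V/def2-TZVP.

How often such an estimate holds was counted on some computed cases of the class; for further cases it may hold less often.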